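How high is the barrier when the substrate meets the phthalimide oxyl in this step?

`[CH2:6](O)C(C)(C)CS(=O)(=O)CCC(C)(C)N(Cl)Cl.c12ccccc1C([N:9]([O:4])C2=O)=O>>O=S(CCC(N(Cl)Cl)(C)C)(CC(C)(C)[CH:6]O)=O.O=C1[N:9](C(c2ccccc21)=O)[OH:4]`

What sits at the reacting atoms? On the left, C6 carries a hydroxyl group and H6. Its neighbour is a carbon with two methyl groups and a methylene group joined to the sulfonyl group. The nitrogen with its two chlorines lies across the sulfonyl group, on another carbon with two methyl groups. In the partner, O4 is drawn as an oxygen radical on N9, and N9 stands between two carbonyl groups.

Which bonds must change? H6-O4 forms and C6-H6 breaks. Across the arrow, C6 is drawn as a carbon radical that keeps its hydroxyl group, and O4 bears the former H6.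

As drawn, the step is a hydrogen atom transfer to the phthalimide N-oxyl radical.

Where does H6 stand between C6 and O4? The computed saddle point has an H6-O4 separation of 1.25 Å and C6-H6 at 1.30 Å. The intact bonds come to C6-H6 measuring 1.10 Å at the path's start and H6-O4 measuring 0.99 Å in the path's last minimum.

N9-O4 is drawn single on both sides of the arrow. Does its length stay the same? The computation gives N9-O4 of length 1.25 Å at the path's start, N9-O4 measuring 1.33 Å at the transition state and N9-O4 measuring 1.36 Å at the path's end.

Now to the energies: the scale is gas-phase free energy (low modes after Grimme, 1 atm and 298 K), from the two partners' complex. The origin of the coordinates and energies is the neural network potential OrbMol v2. The potential mimics ωB97M-V/def2-TZVPD. A small network taught on like steps at the potential's target DFT level corrected the electronic energies.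

How high is the step, then? It carries a 23.2 kcal/mol barrier. Only one starting arrangement and conformer of the partners was followed.

And where does it land? The step comes out with a reaction energy of 15.5 kcal/mol from start to end of the path, where the products stay together as one complex. A hydrogen bond that is not drawn joins a hydroxyl hydrogen that stays on its atom to a carbonyl oxygen (two bonds from N9) at the saddle point and at the end. Thermal terms come from the uncorrected potential.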